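How high is the barrier of the step `O(C)c1ccc(-n2c(cc(C(=O)Oc3cccn[c:6]3[Cl:1])n2)-c2ccc(cc2)Cl)nn1.c1c[n-:7]cc1>>n1n(-c2nnc(cc2)OC)c(cc1C(Oc1cccn[c:6]1-[n:7]1cccc1)=O)-c1ccc(cc1)Cl.[Cl-:1]`, and how long are C6-N7 and C6-Cl1 at the saddle point?

The forecaster reasoned that the pyridine nitrogen next to C6 would take up negative charge from the attacking anion. It reasoned that the ester oxygen on the neighbouring ring carbon would add an inductive pull on C6, and it expected the acyl part of that ester to withdraw further electrons. The forecaster assumed that the distant pyrazole, pyridazine and chlorophenyl groups would act as a polarisable framework that would stabilise the charge. The forecaster judged the pyrrolide to be a soft, delocalised anion, and it expected the nitrogen to be a moderate nucleophile that would give up some anion stabilisation in bonding. The forecaster argued that contacts between the two partners would stabilise them before bonding, so the barrier should gain nothing from their electrostatic attraction. It reasoned that the bare anion would remain highly reactive. For the transition state it pictured a central geometry with C6 close to tetrahedral. The forecaster expected C6-Cl1 to be clearly stretched there, and it expected C6-N7 to be fairly advanced and slightly longer than a normal single bond to nitrogen.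

In kind, the step is an attack of an anionic nucleophile on a halogen-bearing aromatic carbon. In the drawn structures C6 bears chlorine in the substrate, and N7 bears the formal negative charge in the pyrrolide. Two bonds change: C6-N7 forms and C6-Cl1 breaks. In the product N7 is bonded to C6, and the chlorine has left as chloride.

A neural network potential named OrbMol v2 provided both geometries and energies. Throughout, counting starts at the partners' complex, in gas-phase free energy (low modes treated after Grimme, at 298 K and 1 atm), if nothing else is said. The calculation yields a barrier of 21.5 kcal/mol. The blind guess of 17.0 kcal/mol for the barrier lay 4.5 kcal/mol too low. The overall step comes with a reaction energy of -30.7 kcal/mol from the first minimum to the last, with the products together as one complex. The path started from one initial conformer.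

Next come the two bonds themselves. Wiberg bond orders and charges were taken from GFN2-xTB. The reactant side has C6-Cl1 at 1.74 Å at the reactant end, and the product side has a C6-N7 separation of 1.40 Å at the product end of the path. The saddle point carries C6-N7 with a bond order of 0.41 in the transition state and C6-Cl1 with a bond order of 0.88. Between the two partners, the pyrrolide has given up charge at the saddle point, and the substrate has taken up charge at the saddle point. The computed saddle point shows C6-N7 at 1.97 Å at the transition state. The guess of 1.85 Å for C6-N7 proved 0.12 Å too short. Turning to the bond to chlorine, the same structure has a C6-Cl1 distance of 1.81 Å in the transition structure. The guess of 2.10 Å for C6-Cl1 turned out 0.29 Å too long. The potential was built to copy ωB97M-V with def2-TZVPD. A correction fitted to DFT on steps of this kind lowered the energy of the saddle point by three tenths of a kcal/mol.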